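`C/[C:2]([CH:10]=O)=[C:7](\C)N>>C[CH:2]1[C:10](=O)[C:7]1(C)N` is the first reaction, and `C[c:1]1[cH:5][c:3](C)[nH][c:8]1N>>C[C:1]1=[CH:5][C:3]2(C)N[C:8]12N` is the second reaction. Between the unsaturated amino aldehyde that closes to a cyclopropanone and the aminopyrrole that closes to a fused pair of small rings, which has the higher barrier in electronic energy, which in free energy, and how does the gap between the two change from the one kind of energy to the other?

A sceptic takes neither arrow on trust and checks the atoms one by one. The first reaction begins with an open chain and no ring anywhere. Its backbone runs through three carbons, C7, C2 and C10. C10 is the aldehyde carbon: it carries a double bond to oxygen and the hydrogen H10, and its remaining neighbour is C2. C2 bears a methyl group and stands in a double bond to C7. C7 bears another methyl group and an amino group. Each of the three carbons has its four bonds, and that count is worth keeping in hand for the other side of the arrow.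

On the product side H10 no longer sits on C10. The C10-H10 bond breaks and the C2-H10 bond forms, which places the hydrogen on the neighbouring carbon. The C7-C10 bond forms, and it joins the two ends of the chain. C7-C2 drops to a single bond. So two bonds form, one breaks, and the carbon-carbon double bond becomes a single bond. Now recount. C2 has its methyl group, the former H10, C10 and C7. C7 has its methyl group, its amino group, C2 and C10. C10 has C2, C7 and the double bond to oxygen. All three still carry four bonds, and the drawing ends with a ring of three carbons, a cyclopropanone with its ketone at C10.

The second reaction begins with a ring already in place: five atoms, four carbons and one nitrogen, a pyrrole. Walk round it from the nitrogen. The nitrogen carries a hydrogen and is joined to C3 and to C8. C3 bears a methyl group, C5 next to it bears a hydrogen, C1 bears a methyl group, and C8, which is joined back to the nitrogen, bears an amino group. Read with localised bonds, double bonds join C8 to C1 and C3 to C5.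

The product side needs the same care. The C8-C3 bond forms, joining the two carbons that flank the nitrogen. C8-C1 drops to a single bond, C3-C5 drops to a single bond, and C1-C5 rises to a double bond. Recount again: C3 has its methyl group, C5, C8 and the nitrogen, and C8 has its amino group, C1, C3 and the nitrogen. Those two carbons now share two rings. One holds three atoms, C3, the nitrogen and C8. The other holds four carbons, C1, C5, C3 and C8, and carries the double bond between C1 and C5.

Now the two drawings side by side. Each molecule carries an amino group and two methyl groups, and each drawing ends with a ring of three atoms that was absent at the start. The aldehyde starts as a chain and holds an oxygen, while the pyrrole starts as a ring and holds a second nitrogen. In the aldehyde a hydrogen changes carbons, and in the pyrrole each hydrogen stays on the atom that held it. With the changing bonds of both drawings read off, in the first reaction a hydrogen is among the atoms whose bonds form or break, in the second reaction none is; both start from one molecule and end as one; the two are paired because their electronic barriers lie within 5.0 kcal/mol, their heavy atoms within three, they share no molecule and are not of one class.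

All barriers here stand at ωB97M-V/def2-TZVP on geometries from B3LYP-D3(BJ)/def2-SVP in the gas phase; each barrier is counted from the minimum at the reactant end of the path. Zero-point and thermal terms come from a frequency calculation at B3LYP-D3(BJ)/def2-SVP, at 298.15 K.

From electronic energy to free energy, the first reaction's barrier in kcal/mol reads 99.1 (electronic energy), 95.2 (zero-point energy added), 95.1 (enthalpy), 95.4 (free energy, harmonic, 1 atm), 95.4 (free energy, low modes after Grimme, 1 M). For the second reaction, in kcal/mol: 96.0 in electronic energy, 93.4 with zero-point energy, 93.0 as an enthalpy, 94.2 as a free energy (harmonic, 1 atm), 94.0 as a free energy (low modes after Grimme, 1 M). Moving the standard state from 1 atm to 1 M leaves both free-energy barriers as they are: in each reaction one species goes in and one saddle point comes out. Apart from the standard state, the last step moves the first reaction's barrier by 0.0 and the second's by -0.2 kcal/mol: the low modes' treatment after Grimme.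

In electronic energy the first reaction's barrier is the higher by 3.1 kcal/mol, in free energy (low modes after Grimme, 1 M) by 1.4 kcal/mol: the gap has shrunk by 1.7 kcal/mol. Zero-point energy gives -1.3, the step to enthalpy +0.3, the step to free energy -0.9 and the last step +0.2 kcal/mol to the first reaction's barrier less the second's; a plus raises the first reaction's barrier against the second's. Of the four steps zero-point energy moves the gap most; among pairs of this kind (a hydrogen at the changing bonds in one reaction alone; both from one molecule to one) chosen as this one is, computed alike, in which one step leads at all, it is that step in 74 of every 100. With zero-point energy the first reaction's barrier changes by -3.9 and the second reaction's by -2.6 kcal/mol: the lower step is the first reaction's.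

The C10-H10 bond sits at the aldehyde end of the chain, on the carbon that also holds the double bond to oxygen. Before anything changes the first reaction has nine bonds to hydrogen as drawn, the second ten. The first reaction has nine modes above 2,500 cm-1 in the reactant and eight at the saddle point; the second has ten and ten; in both the first count equals the number of bonds to hydrogen atoms; C10-H10, the one bond to hydrogen that breaks in the first reaction, stands beside one such mode that is missing at its saddle point; the second reaction has no bond to hydrogen that breaks and keeps every such mode. Of the two zero-point steps the modes above 2,500 cm-1 give -4.6 in the first reaction and -0.8 kcal/mol in the second, the lower in the first reaction; all other modes together give +0.7 in the first and -1.8 kcal/mol in the second. In this pair, as in 79 of 100 of its kind, the lower zero-point step is that of the reaction with a hydrogen among the atoms whose bonds form or break; here every pair of the kind is counted, whichever step leads, and only the two zero-point steps are compared. The modes above 2,500 cm-1 are the stretches of the bonds to hydrogen; in the first reaction the hydrogen whose bond breaks has no such stretch at the saddle point, and that stretch's zero-point energy comes off the barrier; the modes above 2,500 cm-1 put 3.8 kcal/mol between the two zero-point steps, and all other modes together close 2.5 kcal/mol of that gap again.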